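`Clc1cs[c:6]([N:1]=[N+:2]=[N-:3])[n:9]1`

Notes on this one, for later. The starting ring is five-membered, with one sulfur and one nitrogen in it. C6 carries the azide chain N1-N2-N3, and its ring neighbours are the sulfur and N9. Chlorine sits on the ring carbon next to N9. As drawn: `Clc1cs[c:6]([N:1]=[N+:2]=[N-:3])[n:9]1>>Clc1cs[c:6]2[n:1][n:2][n:3][n:9]12`. N9-N3 forms, and the chain becomes part of a second ring fused onto the first. The step drawn here, read from left to right, is an azide-tetrazole ring closure.

The forecaster reasoned that the azide chain must bend strongly out of its linear arrangement to bring N3 to N9. It thought that N3 would lose its anionic character as the new bond grows. The forecaster argued that the chlorine would pull electron density from N9 and raise the barrier slightly. For the two ends, the forecaster expected the product to gain a new bond and a tetrazole ring. It reasoned that the price would be the delocalized azide unit and a fused skeleton with a bridgehead nitrogen. The forecaster judged that these terms would nearly cancel, and that the chlorine would tip the balance slightly toward the open azide. The closure should then be slightly uphill.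

Before any energy, the convention: the level is ωB97M-V/def2-TZVP//B3LYP-D3(BJ)/def2-SVP in the gas phase and the energies are given in electronic energy, unless something else is named; a barrier is counted from the reactant at its lowest located minimum. The closure has a barrier in electronic energy above the reactant at its lowest located minimum at ωB97M-V/def2-TZVP//B3LYP-D3(BJ)/def2-SVP in the gas phase that comes to 23.8 kcal/mol. As for the height of this climb, the blind forecast of 25.0 kcal/mol for the barrier in electronic energy above the reactant at its lowest located minimum at ωB97M-V/def2-TZVP//B3LYP-D3(BJ)/def2-SVP in the gas phase was 1.2 kcal/mol too high, which counts as a hit.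

Now the same saddle point in other kinds of energy. First comes a barrier in electronic energy with zero-point energy above the reactant at its lowest located minimum at ωB97M-V/def2-TZVP//B3LYP-D3(BJ)/def2-SVP in the gas phase that comes to 23.3 kcal/mol. Next on the list stands a barrier in enthalpy above the reactant at its lowest located minimum at ωB97M-V/def2-TZVP//B3LYP-D3(BJ)/def2-SVP in the gas phase that comes to 22.7 kcal/mol. The harmonic treatment then gives a barrier in free energy (harmonic, 1 atm) above the reactant at its lowest located minimum at ωB97M-V/def2-TZVP//B3LYP-D3(BJ)/def2-SVP in the gas phase that comes to 24.3 kcal/mol.

The treatment of low modes after Grimme places each vibration's entropy between that of a harmonic oscillator and that of a free rotor, closer to the rotor the softer the vibration, while zero-point energy and enthalpy stay harmonic.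

With that treatment the calculation has a barrier in free energy (low modes after Grimme, 1 atm) above the reactant at its lowest located minimum at ωB97M-V/def2-TZVP//B3LYP-D3(BJ)/def2-SVP in the gas phase that comes to 24.0 kcal/mol. The other standard state comes next, harmonic first, with a barrier in free energy (harmonic, 1 M) above the reactant at its lowest located minimum at ωB97M-V/def2-TZVP//B3LYP-D3(BJ)/def2-SVP in the gas phase that comes to 24.3 kcal/mol. The Grimme version of it shows a barrier in free energy (low modes after Grimme, 1 M) above the reactant at its lowest located minimum at ωB97M-V/def2-TZVP//B3LYP-D3(BJ)/def2-SVP in the gas phase that comes to 24.0 kcal/mol.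

Then the levels, on unchanged geometries: with the saddle point and the minima on both sides kept as optimised at B3LYP-D3(BJ)/def2-SVP, the barrier in electronic energy above the reactant at its lowest located minimum in the gas phase comes to 26.2 kcal/mol at B3LYP-D3(BJ)/def2-SVP, 23.6 kcal/mol at B3LYP/6-31G(d), 27.9 kcal/mol at M06-2X/def2-TZVP, 26.4 kcal/mol at PBE0-D3(BJ)/def2-SVP and 23.8 kcal/mol at ωB97M-V/def2-TZVP. Taking them one at a time, set against B3LYP-D3(BJ)/def2-SVP, B3LYP/6-31G(d)//B3LYP-D3(BJ)/def2-SVP lowers the barrier, counted from the reactant at its lowest located minimum, by 2.5 kcal/mol, both in electronic energy in the gas phase. Next in turn, set against B3LYP-D3(BJ)/def2-SVP, M06-2X/def2-TZVP//B3LYP-D3(BJ)/def2-SVP raises the barrier, counted from the reactant at its lowest located minimum, by 1.7 kcal/mol, both in electronic energy in the gas phase. For the third, set against B3LYP-D3(BJ)/def2-SVP, PBE0-D3(BJ)/def2-SVP//B3LYP-D3(BJ)/def2-SVP moves the barrier, counted from the reactant at its lowest located minimum, by 0.2 kcal/mol, which counts as about the same, both in electronic energy in the gas phase.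

Where does the step lead? The path ends with a reaction energy in electronic energy between the minima at the two ends of the path at ωB97M-V/def2-TZVP//B3LYP-D3(BJ)/def2-SVP in the gas phase that comes to 3.7 kcal/mol. The geometry's own level has a reaction energy in electronic energy between the minima at the two ends of the path at B3LYP-D3(BJ)/def2-SVP in the gas phase that comes to 10.2 kcal/mol. The two sides as free molecules show a reaction energy in electronic energy between the separate, relaxed molecules of the two sides at ωB97M-V/def2-TZVP//B3LYP-D3(BJ)/def2-SVP in the gas phase that comes to 3.7 kcal/mol. The blind forecast of 1.0 kcal/mol for the reaction energy in electronic energy between the separate, relaxed molecules of the two sides at ωB97M-V/def2-TZVP//B3LYP-D3(BJ)/def2-SVP in the gas phase was 2.7 kcal/mol too low.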